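Bonds to settle, by label, in `C[C@H:4]1[O:2][CH:3]=[C:7]1F>>C/[CH:4]=[C:7](\F)[CH:3]=[O:2]`: O2-C4, O2-C3, C7-C4 and C3-C7. As drawn, from left to right, this step is a four-electron ring opening of a 2H-oxete.

Reactant, for my own later reference: a ring of four atoms, running C4, O2, C3, C7 and closing back on C4. O2 is the one heteroatom in the ring, with a single bond to C4 and a single bond to C3. C3 and C7 share the ring's one double bond. Outside the ring, C3 carries a hydrogen and C7 carries the fluorine. C4 is the saturated ring carbon: it carries the methyl group and a hydrogen, and it is the one stereocentre in the drawing. Nothing is charged, no atom enters or departs, and the two sides are isomers, one molecule each.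

Now the changes, one bond at a time. O2-C4 breaks, and the ring is open. It is the one connection lost, and no connection forms between atoms that were apart in the reactant. O2-C3 rises to a double bond. C7-C4 rises to a double bond. C3-C7 drops to a single bond.

What is new in the product: an aldehyde group, with O2 now a carbonyl oxygen bearing no bond to C4, and an alkene between C4 and C7. C4 now bears the methyl group, its hydrogen and the double bond, and it is no stereocentre any more. The drawing instead fixes the alkene: methyl group and fluorine stand cis across it.

Counted from the reactant at its lowest located minimum; in this class one molecule passes through the saddle point; all at B3LYP-D3(BJ)/def2-SVP in the gas phase, the geometries and harmonic frequencies too. Vibrations keep half a quantum each even at absolute zero: the zero-point energy; its change on the way to the saddle point goes into the barrier. The barrier goes from 24.2 kcal/mol in electronic energy to 22.3 kcal/mol with zero-point energy: by -1.9 kcal/mol. Over 212 counted reactions of the class: a median of -1.8 kcal/mol, -2.0 kcal/mol to -1.3 kcal/mol for four in five. A margin of 0.5 kcal/mol around the electronic barrier less 1.8 kcal/mol took in at least four in five of these reactions: keep it for a further reaction. What the median correction gives here, 22.4 kcal/mol, misses the computed 22.3 kcal/mol by 0.1 kcal/mol: inside the margin.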